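Two bonds have to break in `FC(F)(F)[C:9]1=[C:1](c2ccoc2)[C@@H:4]2CC[C@H:6]1[C:5]2=[O:3]>>[O+:3]#[C-:5].FC(F)(F)[C:9]1=[CH:6]CC[CH:4]=[C:1]1c1ccoc1`: C4-C5 and C6-C5. No new bond joins two atoms that were apart. A sceptic reads the labels one at a time and trusts no sketch. C5 carries O3 and bridges C4 and C6. Count the ring that stays behind: C1, C9, C6, two methylene carbons and C4 make six atoms. C5 closes two five-membered rings across it, one through C1 and C9, the other through the two methylene carbons. C1 bears the furan ring, joined through a ring carbon that has no bond to the ring oxygen. C9 bears the trifluoromethyl group, and C4 and C6 each carry one hydrogen.

On the right of the arrow, C5 and O3 stand alone as carbon monoxide, and C5-O3 rises to a triple bond. In the ring left behind, C4-C1 rises to a double bond, C9-C6 rises to a double bond, and C1-C9 drops to a single bond. The furan ring and the trifluoromethyl group stay on C1 and C9. The step drawn here, read from left to right, is a cheletropic loss of carbon monoxide from a cyclic ketone to a diene. A name is a label, and the atoms still have to be questioned.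

Figures need terms, and these are the terms here: the setting, unless another is named: electronic energy, B3LYP-D3(BJ)/def2-SVP, the gas phase, with a barrier measured from the minimum at the reactant end of the path. For the bonds, the bond orders are of Wiberg's kind, in the IAO basis and the charges are IAO charges.

Where do C4 and C6 stand from C5 at the near edge of the stretch? The point at 1% of the stretch of the path in which the bonds change has an electronic energy at B3LYP-D3(BJ)/def2-SVP in the gas phase of 9.0 kcal/mol above the minimum at the reactant end of the path, with 1.60 Å for C4-C5 (bond order 0.87), 1.63 Å for C6-C5 (0.85).

Does C4-C5 let go while C6-C5 holds on, or do the two bonds go in step? Along the path C6-C5 and C4-C5 change together. How far along the stretch does each bond reach its midpoint? C4-C5 is half changed at 46% of the stretch of the path in which the bonds change, and C6-C5 is half changed at 44% of that stretch.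

Where, then, does the transition state lie? The transition state lies at 50% of that stretch. Is that spot early or late, judged by C4-C5 and C6-C5 themselves? Early or late is judged here by the bond orders: on average the two breaking bonds have come 58% of their way at the transition state (early under 40%, late over 60%), which makes it central; the place on the way, in per cent of the stretch, is a second measure. What is left of C4-C5 and C6-C5 at that saddle point? The point at 50% of the stretch of the path in which the bonds change has an electronic energy at B3LYP-D3(BJ)/def2-SVP in the gas phase of 35.9 kcal/mol above the minimum at the reactant end of the path, with 2.09 Å for C4-C5 (bond order 0.40), 2.13 Å for C6-C5 (0.37). The point at 50% of that stretch is not the path's end: its energy stands 26.8 kcal/mol above the minimum at the product end of the path. This step comes with a 9.1 kcal/mol reaction energy at B3LYP-D3(BJ)/def2-SVP in the gas phase, in electronic energy, between the minima at the two ends of the path.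

What does it cost to reach that top? The calculation gives a barrier of 35.9 kcal/mol at B3LYP-D3(BJ)/def2-SVP in the gas phase, in electronic energy, above the minimum at the reactant end of the path. Beside it stands a barrier of 38.9 kcal/mol at ωB97M-V/def2-TZVP//B3LYP-D3(BJ)/def2-SVP in the gas phase, in electronic energy, above the minimum at the reactant end of the path.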